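The drawing to start from: `COC(=O)[C:9](C)=[N+:1]=[N-:4].CC(=O)OCC[C:3]#[CH:5]>>COC(=O)[C@@:9]1(C)[N:1]=[N:4][C:3](CCOC(C)=O)=[CH:5]1`.

The forecaster thought at once of a dipole closing onto a triple bond. It reasoned that the diazo compound would serve as the dipole, with C9 and N4 as its two ends.

As drawn, from left to right, this step is a 1,3-dipolar cycloaddition of a diazo compound to an alkyne.

Partner A is `COC(=O)[C:9](C)=[N+:1]=[N-:4]`, which bears N1, N4 and C9, and partner B is `[CH:5]#[C:3]CCOC(C)=O`, which bears C3 and C5.

Two bonds form, C9-C5 and N4-C3. They close a five-membered ring of C9, N1, N4, C3 and C5. C9 carries the methyl group and the ester group. C5 is the terminal carbon of the triple bond, and C3 carries the side chain with the acetate ester at its end.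

How long should the two new bonds be at the transition state? The forecaster reasoned that the carbon end of the dipole would be the better nucleophile. It expected C9-C5 to be the shorter of the two forming bonds. The forecaster argued that the ester group would withdraw electron density from C9. That group should temper the difference, so the two lengths should stay moderately apart.

How high should the barrier be? The forecaster judged the alkyne unactivated, its ester too remote to conjugate with the triple bond. It expected the pairing of such an alkyne with an ester-stabilized diazo compound to make the climb a hard one.

Where on the path should the saddle point lie? The forecaster reasoned that a stable ring would replace a weak pi system. It expected a strongly exergonic step. The forecaster concluded that the transition state should lie early, with long forming bonds.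

Now the calculation, beginning with the forming bonds. At the end of the path the ring holds C9-C5 at 1.50 Å at the product end of the path and N4-C3 at 1.43 Å. At the saddle point the calculation has C9-C5 at 2.21 Å at the transition state. The forecast of 2.25 Å for C9-C5 proved 0.04 Å too long, which counts as a hit. For the bond from N4 to C3 the optimised saddle point has N4-C3 at 2.27 Å. The forecast of 2.45 Å for N4-C3 proved 0.18 Å too long.

What does it take to reach that geometry? The setting, unless another is named: free energy (harmonic, 1 atm), ωB97M-V/def2-TZVP//B3LYP-D3(BJ)/def2-SVP, the gas phase, with a barrier measured from the complex of the two partners. The first thing to price is the distortion of the two partners. The electronic distortion energy of partner B at B3LYP-D3(BJ)/def2-SVP in the gas phase, 10.5 kcal/mol, is smaller than that of partner A, 20.5 kcal/mol. The 20.5 kcal/mol of electronic energy to distort partner A, the 10.5 kcal/mol of electronic energy to distort partner B and the electronic interaction energy of -20.1 kcal/mol between them add up to the barrier of 10.9 kcal/mol in electronic energy above the separated molecules at B3LYP-D3(BJ)/def2-SVP in the gas phase. The calculation arrives at a barrier that comes to 25.0 kcal/mol in free energy (harmonic, 1 atm) above the complex of the two partners at ωB97M-V/def2-TZVP//B3LYP-D3(BJ)/def2-SVP in the gas phase. The blind forecast of 25.0 kcal/mol for the barrier in free energy (harmonic, 1 atm) above the complex of the two partners at ωB97M-V/def2-TZVP//B3LYP-D3(BJ)/def2-SVP in the gas phase proved exactly right, which counts as a hit.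

What lies beyond the saddle point? The path closes at the ring, with a -37.1 kcal/mol reaction energy in free energy (harmonic, 1 atm) between the minima at the two ends of the path at ωB97M-V/def2-TZVP//B3LYP-D3(BJ)/def2-SVP in the gas phase. The path runs in one stage.

Which pair of frontier orbitals lies closer? Partner A has the HOMO of partner A at -6.4 eV at B3LYP-D3(BJ)/def2-SVP and the LUMO of partner A at -1.8 eV at B3LYP-D3(BJ)/def2-SVP. Partner B has the HOMO of partner B at -7.4 eV at B3LYP-D3(BJ)/def2-SVP and the LUMO of partner B at 0.3 eV at B3LYP-D3(BJ)/def2-SVP. The gap from the HOMO of partner B to the LUMO of partner A at B3LYP-D3(BJ)/def2-SVP, 5.6 eV, is smaller than the gap from the HOMO of partner A to the LUMO of partner B at B3LYP-D3(BJ)/def2-SVP, 6.7 eV.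

Which way has charge moved by the saddle point? The charges are IAO charges and the bond orders are of Wiberg's kind, in the IAO basis, at B3LYP-D3(BJ)/def2-SVP. Partner A has given up 0.06 e of charge at the transition state, and partner B has taken up 0.06 e of charge at the transition state.

How far have the bonds come at that point? The two forming bonds show C9-C5 with a bond order of 0.31 at the transition state and N4-C3 with a bond order of 0.27. The bond order of C9-C5 at the transition state, 0.31, and that of N4-C3, 0.27, are about the same. C9-C5 stands at 30% of its change in bond order at the transition state, and N4-C3 stands at 25% of its change in bond order. The two forming bonds have made 28% of their change in bond order on average. One figure describes the pair of forming bonds: a synchronicity of 0.90 at the transition state. Among the multiple bonds of the two partners, the saddle point holds C9-N1 with a bond order of 1.24 at the transition state, C5-C3 with a bond order of 2.53 and N1-N4 with a bond order of 2.29. On the place of the saddle point along the path, the blind forecast that the transition state would be early holds: the saddle point is early.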